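`C[C@:4](c1cccc(F)c1)([CH2:1][CH:2]=[CH2:5])[CH:8]=[CH2:9]`

What sits on C4? A methyl group, a fluorinated phenyl ring, the methylene C1 of an allyl arm and the methine C8 of a vinyl arm. C4 is quaternary. The allyl arm runs on through C2 to the methylene end C5, and the vinyl arm ends in the methylene C9. As drawn: `C[C@:4](c1cccc(F)c1)([CH2:1][CH:2]=[CH2:5])[CH:8]=[CH2:9]>>C/[C:4](c1cccc(F)c1)=[CH:8]\[CH2:9][CH2:5][CH:2]=[CH2:1]`. As drawn, from left to right, this step is a Cope rearrangement. The new bond C5-C9 forms and C1-C4 breaks. C2-C1 and C4-C8 each rise to a double bond, while C5-C2 and C8-C9 each drop to a single bond. The reacting atoms C1, C2, C5, C9, C8 and C4 form a ring of six atoms, and at the saddle point they lie roughly as in the boat form of cyclohexane.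

From these structures one would expect the groups on C4 to matter most. The forecaster reasoned that the aryl ring would stabilise radical character at C4 during the stretching of C1-C4. It reasoned that loosening this quaternary centre should also pull the transition state toward the dissociative side. The forecaster concluded that C1-C4 would change before C5-C9. The forecaster expected a clearly exothermic step with an alkene conjugated to the aromatic ring. It argued that this should keep the transition state from being late, and it judged the transition state central overall. The forecaster thought that eclipsing and repulsion between the central carbons would raise the barrier of the boat. It reasoned that the aryl ring and the loosening at C4 would lower that barrier again. The forecaster expected a single transition state with no intermediate and a path in one stage.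

What does the path itself say? The terms need fixing: unless something else is named, an energy here is an electronic energy at B3LYP-D3(BJ)/def2-SVP in the gas phase and a barrier is counted from the minimum at the reactant end of the path. Likewise, by bond order is meant the Wiberg bond order in the IAO basis, by charge the IAO charge.

How long are C5-C9 and C1-C4 on the way up? 27% of the way along the stretch of the path in which the bonds change, the electronic energy at B3LYP-D3(BJ)/def2-SVP in the gas phase lies 29.2 kcal/mol above the minimum at the reactant end of the path; C5-C9 measures 2.61 Å (bond order 0.09), C1-C4 measures 2.03 Å (0.64).

Where does the transition state lie? 50% of the stretch of the path in which the bonds change lies before the transition state.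

How high does the saddle point stand? The calculation gives a barrier of 44.3 kcal/mol above the minimum at the reactant end of the path, in electronic energy at ωB97M-V/def2-TZVP//B3LYP-D3(BJ)/def2-SVP in the gas phase. Beside it stands a barrier of 34.5 kcal/mol above the minimum at the reactant end of the path, in electronic energy at B3LYP-D3(BJ)/def2-SVP in the gas phase. The blind forecast of 35.0 kcal/mol for the barrier in electronic energy above the minimum at the reactant end of the path at B3LYP-D3(BJ)/def2-SVP in the gas phase proved 0.5 kcal/mol too high, which counts as a hit.

Which of C1-C4 and C5-C9 moves sooner? The blind forecast that C1-C4 would change before C5-C9 along the path holds: along the path C1-C4 changes before C5-C9. In figures, C1-C4 is half changed at 40% of the stretch of the path in which the bonds change, and C5-C9 is half changed at 62% of that stretch.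

How far have the two bonds come at the saddle point? The blind forecast that the transition state would be central holds: the two forming and breaking bonds have made 48% of their change in bond order at the transition state, on average: by that measure (under 40% early, over 60% late) it is central; where it lies on the way, in per cent of the stretch, is another measure.

And how many stages does the path have? The blind forecast that the path would run in one stage holds: the path runs in one stage.

What is left of C1-C4 past the barrier, and how long is C5-C9 there? 96% of the way along the stretch of the path in which the bonds change, the electronic energy at B3LYP-D3(BJ)/def2-SVP in the gas phase lies 12.7 kcal/mol above the minimum at the reactant end of the path; C5-C9 measures 1.74 Å (bond order 0.88), C1-C4 measures 2.70 Å (0.02). The path goes on beyond the point at 96% of that stretch: the energy there is still 18.8 kcal/mol above the minimum at the product end of the path. The calculation finds a -6.1 kcal/mol reaction energy between the minima at the two ends of the path, in electronic energy at B3LYP-D3(BJ)/def2-SVP in the gas phase.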